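Which bonds have to be made and broken in the step `C[C:9](=[O:5])[N:6](c1ccc(C(F)(F)F)cc1)[SiH3:2]>>C/[C:9]([O:5][SiH3:2])=[N:6]\c1ccc(C(F)(F)F)cc1`, and what barrier does this step carry? The step drawn here, read from left to right, is a 1,3-shift of a silyl group from nitrogen to oxygen.

Si2-O5 forms and Si2-N6 breaks: these are the two bonds made and broken outright. Two further bonds change their order in the same step: N6-C9 rises to a double bond and C9-O5 drops to a single bond.

The reactant is an amide of acetic acid whose nitrogen, N6, carries no hydrogen. N6 has three neighbours: the carbonyl carbon C9, the silicon Si2, and a benzene ring. Si2 bears three hydrogens, and N6 is its one further neighbour. C9 bears a methyl group, holds O5 through a double bond and holds N6 through a single bond. O5 is bonded to C9 alone. The benzene ring is attached to N6 through one ring carbon, and the ring carbon para to that one bears the trifluoromethyl group. The benzene ring is the one ring in the molecule, and none of its bonds is among those that change. Neither the methyl group nor the trifluoromethyl group takes part in the bond changes either. Neither side of the step carries a formal charge, and no other molecule is drawn.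

The product is an isomer of the reactant. New in it is the bond between oxygen and silicon: O5 now bears Si2 and C9, N6 now bears the benzene ring and a double bond to C9, and Si2 keeps its three hydrogens.

On geometries from B3LYP-D3(BJ)/def2-SVP throughout: electronic energies in the gas phase, with barriers from the reactant at its lowest located minimum. Between M06-2X/def2-TZVP and ωB97M-V/def2-TZVP this step's barrier moves by -0.6 kcal/mol: from 10.9 kcal/mol to 10.3 kcal/mol. Eight of ten of the 92 steps of its class computed alike show a move between -1.7 kcal/mol and -0.8 kcal/mol, with a median of -1.3 kcal/mol: this step lies over the upper end of that span. For a next step of this class computed alike: add the class's median to the barrier at M06-2X/def2-TZVP and allow for 0.5 kcal/mol: in eight of ten or more of these steps the sum lay that near the barrier at ωB97M-V/def2-TZVP. This step's own sum, 9.6 kcal/mol, misses its barrier at ωB97M-V/def2-TZVP by 0.7 kcal/mol: more than the allowance; with nothing added the two barriers lie 0.6 kcal/mol apart; this step is itself among the 92 steps counted.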